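Question: for the step `C=CC[N+:7](=[CH2:9])[O-:8].C[C:2](C1CC1)=[CH2:4]>>C=CC[N:7]1[CH2:9][C@@:2](C)(C2CC2)[CH2:4][O:8]1`, what does each level of theory give for the barrier and the reaction energy on one set of geometries?

Two new bonds have to be made, C9-C2 and O8-C4, and no bond breaks outright as drawn. C9-N7 drops to a single bond. C2-C4 drops to a single bond. On the left, C9 is a methylene end doubly bonded to N7, and N7 also carries O8 and the allyl group. In the alkene, C4 is a methylene end, while C2 carries the methyl group and the cyclopropyl ring. In the product N7 is joined to C9, C9 to C2, C2 to C4, C4 to O8 and O8 back to N7, so a ring of five atoms closes.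

The step drawn here, read from left to right, is a 1,3-dipolar cycloaddition of a nitrone to an alkene.

The saddle point and the minima on both sides were optimised at B3LYP-D3(BJ)/def2-SVP in the gas phase, and every other level is a single point on those geometries. At the saddle point the reacting atoms form a ring of five atoms, and the transition state is endo, with the methyl group as reference. What does going from the geometry's own level to each other level do to the barrier? How high is the barrier at each level? What reaction energy does each level give?

The setting, unless another is named: electronic energy, B3LYP-D3(BJ)/def2-SVP, the gas phase, with a barrier measured from the separated molecules.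

The shifts come first, one functional after another. The level that keeps the basis set of the geometry's own level opens the series. Set against B3LYP-D3(BJ)/def2-SVP, B3LYP/def2-SVP//B3LYP-D3(BJ)/def2-SVP raises the barrier, counted from the separated molecules, by 9.6 kcal/mol; both barriers are in electronic energy in the gas phase. Next come two levels that share one functional and differ in basis set. Set against B3LYP-D3(BJ)/def2-SVP, M06-2X/6-311+G(d,p)//B3LYP-D3(BJ)/def2-SVP raises the barrier, counted from the separated molecules, by 4.7 kcal/mol; both barriers are in electronic energy in the gas phase. Set against B3LYP-D3(BJ)/def2-SVP, M06-2X/6-31G(d)//B3LYP-D3(BJ)/def2-SVP raises the barrier, counted from the separated molecules, by 1.4 kcal/mol; both barriers are in electronic energy in the gas phase. The last level brings a further functional. Set against B3LYP-D3(BJ)/def2-SVP, ωB97M-V/def2-TZVP//B3LYP-D3(BJ)/def2-SVP raises the barrier, counted from the separated molecules, by 5.8 kcal/mol; both barriers are in electronic energy in the gas phase.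

Now the barriers themselves, in the same order of levels, headed by the geometry's own level. Level after level on the same structures (the saddle point and the minima on both sides, from B3LYP-D3(BJ)/def2-SVP), the barrier in electronic energy above the separated molecules in the gas phase reads 11.7 kcal/mol at B3LYP-D3(BJ)/def2-SVP, 21.3 kcal/mol at B3LYP/def2-SVP, 16.4 kcal/mol at M06-2X/6-311+G(d,p), 13.1 kcal/mol at M06-2X/6-31G(d) and 17.5 kcal/mol at ωB97M-V/def2-TZVP.

Now the reaction energies, from `C=CC[N+](=C)[O-]` and `C=C(C)C1CC1` to `C=CCN1C[C@@](C)(C2CC2)CO1`, in the same order. At the geometry's own level the step comes out with a -28.4 kcal/mol reaction energy between the separate, relaxed molecules of the two sides, in electronic energy at B3LYP-D3(BJ)/def2-SVP in the gas phase. Next stands a -19.8 kcal/mol reaction energy between the separate, relaxed molecules of the two sides, in electronic energy at B3LYP/def2-SVP//B3LYP-D3(BJ)/def2-SVP in the gas phase. The pair with the shared functional opens with a -32.5 kcal/mol reaction energy between the separate, relaxed molecules of the two sides, in electronic energy at M06-2X/6-311+G(d,p)//B3LYP-D3(BJ)/def2-SVP in the gas phase. Its second member gives a -38.4 kcal/mol reaction energy between the separate, relaxed molecules of the two sides, in electronic energy at M06-2X/6-31G(d)//B3LYP-D3(BJ)/def2-SVP in the gas phase. The last level gives a -31.4 kcal/mol reaction energy between the separate, relaxed molecules of the two sides, in electronic energy at ωB97M-V/def2-TZVP//B3LYP-D3(BJ)/def2-SVP in the gas phase.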